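`C=C(NC)[C:5](O)=[O:7].[H][H]`

The bonds at stake are C5-Ha, O7-Hb, Hb-Ha and C5-O7, all read from the drawn reaction `C=C(NC)[C:5](O)=[O:7].[H][H]>>C=C(NC)[CH:5](O)[OH:7]`. A carbon-hydrogen bond forms, a hydrogen-oxygen bond forms, a hydrogen-hydrogen bond breaks and a carbon-oxygen double bond becomes a single bond: this pattern the step shares with the other members of its class, steps that start from two molecules, all from a public data set, all recomputed alike. Of a structure only the changing bonds, and which of them have an atom in common, decide on membership; 9 non-hydrogen atoms is the largest member's size. One reactant, `C=C(NC)[C:5](=[O:7])O`, is a carboxylic acid. Its carboxyl carbon C5 carries the carbonyl oxygen O7 and a hydroxyl group, and it is attached to an alkene carbon. That alkene carbon bears a methylamino group through nitrogen and is joined by its double bond to a terminal methylene group. The other reactant, `[H][H]`, is the hydrogen molecule, whose two atoms are named Hb and Ha. The Hb-Ha bond breaks, and its two atoms add across the carbonyl group. Ha attaches to the carboxyl carbon, where the new C5-Ha bond forms. Hb attaches to the carbonyl oxygen, where the new O7-Hb bond forms. C5-O7 drops to a single bond. At the saddle point the reacting atoms C5, O7, Hb and Ha form a ring of four atoms. In the product, `C=C(NC)[CH:5](O)[OH:7]`, C5 now bears a hydrogen and two hydroxyl groups, and O7 is the oxygen of the new hydroxyl group. Gas phase, electronic energies, barriers from the separated molecules; the geometries come from B3LYP-D3(BJ)/def2-SVP. +1.4 kcal/mol: by so much this step's barrier moves from B3LYP-D3(BJ)/def2-SVP, 70.4 kcal/mol, to ωB97M-V/def2-TZVP, 71.8 kcal/mol. In its class, 44 steps computed alike, the same change comes to +2.1 kcal/mol in the median and to between +0.9 kcal/mol and +3.1 kcal/mol in eight of ten: this step lies inside that span. For a next step of this class computed alike, add the class's median to its barrier at B3LYP-D3(BJ)/def2-SVP and allow 1.2 kcal/mol either way for the barrier at ωB97M-V/def2-TZVP: it held in eight of ten or more of these steps. Taken as it is, this step's barrier at B3LYP-D3(BJ)/def2-SVP misses the one at ωB97M-V/def2-TZVP by 1.4 kcal/mol; the class's median added gives a sum of 72.5 kcal/mol, 0.7 kcal/mol away: within the allowance. This step belongs to the 44 steps counted.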